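Student: When this six-membered ring turns into two three-membered rings, where along the path does the transition state sit, and how high is it?

Tutor: Start with the drawn structures. The reactant `C[C:3]1=[N:9]N[C:7](=O)[N:6](N)C1` is a ring of six atoms. C3 carries a methyl group and is double-bonded to N9. N9 is joined to a ring nitrogen bearing a hydrogen, and that nitrogen is joined to the carbonyl carbon C7. On the other side of C7 stands N6, which carries an amino group and is linked through a methylene group to C3. The product is `C[C:3]1([N:9]2N[C:7]2=O)C[N:6]1N`. Reading one against the other, N6-C3 forms, giving a three-membered ring of N6, C3 and the methylene carbon. C7-N9 forms, giving a second three-membered ring that contains the carbonyl carbon. N6-C7 breaks. The bond C3-N9 drops to a single bond and links the two small rings. The four reacting atoms C3, N9, C7 and N6 make up a ring of four atoms at the transition state.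

What would one expect from the structures alone? A forecaster mistook the carbonyl carbon C7 for the only truly electrophilic site, though the imine carbon C3 is electrophilic too, and so reasoned that the lone pair on N9 should move toward C7 at the outset. It reasoned that the amide bond would weaken as C7 pyramidalised, and that only then would the lone pair on N6 be free to swing toward C3. The closure of the ring at C3 was therefore expected to come behind the closure at C7. The forecaster pictured a single saddle with two recognisable phases, the second being the closure at C3 and the final relaxation. It judged that the product should lie high above the reactant, so the saddle should look like the product. For the same reasons the forecaster expected a very costly climb and named a figure for it.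

Now the conventions. For the energies, barriers are counted from the minimum at the reactant end of the path; unless something else is named they are given in electronic energy, in the gas phase, at B3LYP-D3(BJ)/def2-SVP. For the bonds, by bond order is meant the Wiberg bond order in the IAO basis.

Walk to the top of the path and look at the four-membered ring of reacting atoms there: at 45% of the stretch of the path in which the bonds change the electronic energy at B3LYP-D3(BJ)/def2-SVP in the gas phase is 102.7 kcal/mol above the minimum at the reactant end of the path, with N6-C3 at 1.53 Å (bond order 0.77), C7-N9 at 1.73 Å (0.50), N6-C7 at 1.68 Å (0.61). On the location of the saddle: the blind forecast that the transition state would be late does not hold: judged by how far the bond changes have come, the transition state is central. On the sequence of the two closures: the forecast that C7-N9 would change before N6-C3 along the path has the numbers leaning against it: they put N6-C3 ahead at the transition state, though not by enough on every measure for a firm call.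

Next look at the product end of the stretch, where the question is what remains of the old amide link and how the two new rings stand: at 98% of the stretch of the path in which the bonds change the electronic energy at B3LYP-D3(BJ)/def2-SVP in the gas phase is 89.9 kcal/mol above the minimum at the reactant end of the path, with N6-C3 at 1.45 Å (bond order 0.94), C7-N9 at 1.42 Å (0.93), N6-C7 at 2.23 Å (0.09). On the shape of the path: the blind forecast that the path would run in two stages does not hold: the path runs in one stage.

That leaves the height. The calculation gives a 102.7 kcal/mol barrier in electronic energy above the minimum at the reactant end of the path at B3LYP-D3(BJ)/def2-SVP in the gas phase. With the energy taken again on the same geometries, the calculation gives a 95.3 kcal/mol barrier in electronic energy above the minimum at the reactant end of the path at ωB97M-V/def2-TZVP//B3LYP-D3(BJ)/def2-SVP in the gas phase. On the height: the blind forecast of 68.0 kcal/mol for the barrier in electronic energy above the minimum at the reactant end of the path at B3LYP-D3(BJ)/def2-SVP in the gas phase came out 34.7 kcal/mol too low.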